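What does the drawing settle before any energy is asked for? In `Cl[C:5]#[N+:2][N-:4]c1ccccc1.CS[C:7]#[C:1]C>>CS[c:7]1[n:4](-c2ccccc2)[n:2][c:5](Cl)[c:1]1C`, chlorine sits on C5 and a phenyl group on N4, with N2 between them. On the other partner, a sulfur carrying a methyl group sits on C7, and a plain methyl group sits on C1. All four atoms that have to bond carry a substituent. C5-C1 is a new bond, N4-C7 is a new bond, and in the product these two bonds close a ring of five atoms, with the chlorine, the methyl group, the sulfur and the phenyl group all still in place.

The step drawn here, read from left to right, is a 1,3-dipolar cycloaddition of a nitrile imine to an alkyne.

What has to be known next is where the numbers come from. The saddle point and the minima on both sides were optimised at B3LYP-D3(BJ)/def2-SVP, and every other level is a single point on those geometries. Three things stay open. How high is the barrier at the geometry's own level? What does each other level give for this saddle point? How far does each of those barriers lie from the first one?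

A barrier needs a named zero. One convention applies from here on: the level is B3LYP-D3(BJ)/def2-SVP in the gas phase and the energies are given in electronic energy, unless something else is named; a barrier is counted from the separated molecules.

How high, then, is the step? The calculation arrives at a barrier in electronic energy above the separated molecules at B3LYP-D3(BJ)/def2-SVP in the gas phase that comes to 0.8 kcal/mol. Can that zero be trusted alone, when the two partners also meet as a complex? The step also has a barrier in electronic energy above the complex of the two partners at B3LYP-D3(BJ)/def2-SVP in the gas phase that comes to 8.8 kcal/mol. Counted from the complex of the two partners the barrier in electronic energy at B3LYP-D3(BJ)/def2-SVP in the gas phase is 8.0 kcal/mol higher than counted from the separated molecules. The depth of the complex is no sharp number here: in a double-zeta basis close partners borrow each other's basis functions, and that lowers both the complex and the transition state by a few kcal/mol against the separated molecules.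

Does the saddle point carry that same height at the other levels? Each level has to be asked on its own. The first single point gives a barrier in electronic energy above the separated molecules at M06-2X/6-31G(d)//B3LYP-D3(BJ)/def2-SVP in the gas phase that comes to 4.4 kcal/mol. The second brings a barrier in electronic energy above the separated molecules at ωB97M-V/def2-TZVP//B3LYP-D3(BJ)/def2-SVP in the gas phase that comes to 6.8 kcal/mol.

What does the whole step come to at each of these levels? The step has a reaction energy of -111.3 kcal/mol in electronic energy between the separate, relaxed molecules of the two sides at B3LYP-D3(BJ)/def2-SVP in the gas phase. Next comes a reaction energy of -118.1 kcal/mol in electronic energy between the separate, relaxed molecules of the two sides at M06-2X/6-31G(d)//B3LYP-D3(BJ)/def2-SVP in the gas phase. The last of the three is a reaction energy of -114.6 kcal/mol in electronic energy between the separate, relaxed molecules of the two sides at ωB97M-V/def2-TZVP//B3LYP-D3(BJ)/def2-SVP in the gas phase.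

The third question remains: what separates each single-point barrier from the one at the geometry's own level? The differences come in the same order of levels. Set against B3LYP-D3(BJ)/def2-SVP, M06-2X/6-31G(d)//B3LYP-D3(BJ)/def2-SVP raises the barrier, counted from the separated molecules, by 3.6 kcal/mol, both in electronic energy in the gas phase. For the remaining level, set against B3LYP-D3(BJ)/def2-SVP, ωB97M-V/def2-TZVP//B3LYP-D3(BJ)/def2-SVP raises the barrier, counted from the separated molecules, by 6.0 kcal/mol, both in electronic energy in the gas phase.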